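`C[C@@H:8]1[CH2:2][C:6](c2c(F)c(F)c(F)c(F)c2F)=[N:9]1>>C/[CH:8]=[N:9]/[C:6](c1c(F)c(F)c(F)c(F)c1F)=[CH2:2]`

`CCC(=O)[C:6]1=[N:9][C@@H:8](C)[CH2:2]1>>CCC(=O)[C:6](/[N:9]=[CH:8]/C)=[CH2:2]`

The two reactions shown share their class: either one, taken from left to right as drawn, is a four-electron ring opening of a 1-azetine.

The single change between the two structures is the group on C6: the pentafluorophenyl member bears a pentafluorophenyl ring there, joined through one of its ring carbons, and the propanoyl member bears a propanoyl group, joined through its carbonyl carbon. On the left-hand side of each reaction stands a four-membered ring of three carbons and one nitrogen, with a methyl group on one ring carbon. In both members the methylene carbon C2 is bonded to C6, C6 to N9 and N9 to C8, and C8, the carbon with the methyl group, is bonded to C2. On the right-hand side of each reaction stands an open chain in which C2, C6, N9 and C8 are linked in that sequence, with C2 as a terminal methylene carbon. C2-C8 breaks. C2-C6 rises to a double bond, N9-C8 rises to a double bond, and C6-N9 drops to a single bond. The changed group stands directly on C6 on both sides, on an atom whose bonds change: in the ring it is attached to the carbon doubly bonded to N9, and in the chain to the inner carbon of the double bond to C2, with N9 as that carbon's other neighbour.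

Both reaction energies are defined alike: the difference between the reactant and the product, each at its lowest located minimum, with the left-hand side subtracted; gas phase and electronic energy are common to the four reaction energies; the four numbers rest on the structures optimised at B3LYP-D3(BJ)/def2-SVP; lower means more negative or less positive, and a lower member is named only where the two differ by more than 1.0 kcal/mol.

At M06-2X/def2-TZVP the pentafluorophenyl member shows a reaction energy of -3.6 kcal/mol, the propanoyl member one of -5.7 kcal/mol, so that the propanoyl member lies 2.1 kcal/mol lower.

At ωB97M-V/def2-TZVP the reaction energy of the pentafluorophenyl member is -2.2 kcal/mol and that of the propanoyl member -3.9 kcal/mol, so that the propanoyl member lies 1.7 kcal/mol lower.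

The propanoyl member's reaction energy less the pentafluorophenyl member's equals the energy of an exchange on paper, in which the propanoyl member's reaction runs forwards and the pentafluorophenyl member's backwards.

From M06-2X/def2-TZVP to ωB97M-V/def2-TZVP, +1.4 kcal/mol is the shift of the pentafluorophenyl member's reaction energy and +1.8 kcal/mol that of the propanoyl member's; the difference was -2.1 kcal/mol and becomes -1.7 kcal/mol: a change of 0.4 kcal/mol.

For this class the count runs over 399 pairs, which draw on 336 reactions: the median shift of a reaction energy is 2.1 kcal/mol in size, the median change of a difference 0.2 kcal/mol; eight in ten differences change by 0.6 kcal/mol or less; for the 296 pairs that can be ranked at M06-2X/def2-TZVP, the ranking at ωB97M-V/def2-TZVP is the same in 273, reversed in none and too close to call in 23; that count includes this pair.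

For one more pair from the class, take the difference at ωB97M-V/def2-TZVP to be its value at M06-2X/def2-TZVP: within 0.6 kcal/mol of that value eight times out of ten; of the 296 ranked pairs the ranking survives in 273; the 0.2 kcal/mol of a difference compares with 2.1 kcal/mol for a reaction energy on its own: at least double; the counts compare one setting with the other and give no verdict on either level.

The rule, applied to this pair, misses by 0.4 kcal/mol, within the 0.6 kcal/mol allowed; at M06-2X/def2-TZVP as at ωB97M-V/def2-TZVP, the lower reaction energy belongs to the propanoyl member.

How often such an estimate holds was counted on some computed cases of the class; for further cases it may hold less often.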